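The ring in which the bonds change has five atoms, and they can be read off the reaction as drawn: `[CH2:7]=[NH+:8][CH2-:4].CC(C)(C)O/[CH:5]=[CH:2]/C>>CC(C)(C)O[C@@H:5]1[CH2:4][NH:8][CH2:7][C@H:2]1C`. As drawn, from left to right, this step is a 1,3-dipolar cycloaddition of an azomethine ylide to an alkene. C7 and C4 are both bonded to N8, while C2 carries the methyl group and C5 carries the tert-butoxy group. C7-C2 forms and C4-C5 forms, joining the two molecules into a ring with N8 in it. C7-N8 drops to a single bond, and C2-C5 drops to a single bond. The saddle point of this step is exo, with the methyl group as the reference.

How high is the barrier of this one saddle point? Which kind of energy is meant by that word, and from which minimum or pair of molecules does the count begin? For the discussion of these questions, energies are given in electronic energy at ωB97M-V/def2-TZVP//B3LYP-D3(BJ)/def2-SVP in the gas phase and a barrier is counted from the separated molecules, unless something else is named. The bare electronic energy is the place to start, and here the step has a barrier that comes to 2.6 kcal/mol above the separated molecules, in electronic energy at ωB97M-V/def2-TZVP//B3LYP-D3(BJ)/def2-SVP in the gas phase.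

The kinds of energy can now be taken in turn. The zero-point term brings the step to a barrier that comes to 4.3 kcal/mol above the separated molecules, in electronic energy with zero-point energy at ωB97M-V/def2-TZVP//B3LYP-D3(BJ)/def2-SVP in the gas phase. The next kind gives a barrier that comes to 3.5 kcal/mol above the separated molecules, in enthalpy at ωB97M-V/def2-TZVP//B3LYP-D3(BJ)/def2-SVP in the gas phase. Passing on to the free energy, the calculation finds a barrier that comes to 16.5 kcal/mol above the separated molecules, in free energy (harmonic, 1 atm) at ωB97M-V/def2-TZVP//B3LYP-D3(BJ)/def2-SVP in the gas phase. The treatment of low modes then brings a barrier that comes to 16.8 kcal/mol above the separated molecules, in free energy (low modes after Grimme, 1 atm) at ωB97M-V/def2-TZVP//B3LYP-D3(BJ)/def2-SVP in the gas phase.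

One further choice remains. The standard state of a free energy names the reference to which every species is referred, and for dissolved molecules that reference is a fixed molar concentration in place of a fixed gas pressure. On that reference the step has a barrier that comes to 14.6 kcal/mol above the separated molecules, in free energy (harmonic, 1 M) at ωB97M-V/def2-TZVP//B3LYP-D3(BJ)/def2-SVP in the gas phase. Low modes treated on the same reference give a barrier that comes to 14.9 kcal/mol above the separated molecules, in free energy (low modes after Grimme, 1 M) at ωB97M-V/def2-TZVP//B3LYP-D3(BJ)/def2-SVP in the gas phase.

Where does the count begin? The two molecules also form a complex at the reactant end of the path, and this minimum is a second zero. Taken from there, the step has a barrier that comes to 11.3 kcal/mol above the complex of the two partners, in electronic energy at ωB97M-V/def2-TZVP//B3LYP-D3(BJ)/def2-SVP in the gas phase. The free energy from that zero stands at a barrier that comes to 13.2 kcal/mol above the complex of the two partners, in free energy (low modes after Grimme, 1 M) at ωB97M-V/def2-TZVP//B3LYP-D3(BJ)/def2-SVP in the gas phase.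

The path ends with a -51.8 kcal/mol reaction energy between the minima at the two ends of the path, in electronic energy at B3LYP-D3(BJ)/def2-SVP in the gas phase. It also has a -62.7 kcal/mol reaction energy between the minima at the two ends of the path, in electronic energy at ωB97M-V/def2-TZVP//B3LYP-D3(BJ)/def2-SVP in the gas phase.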